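`COC(=O)[C:4]1=[CH:1][C@H:6]2CC(C)(C)[C@@H:8]1[O:9][C:7]2=O`

C6-C7 and C8-O9 are the two bonds that have to break in `COC(=O)[C:4]1=[CH:1][C@H:6]2CC(C)(C)[C@@H:8]1[O:9][C:7]2=O>>COC(=O)[C:4]1=[CH:8]C(C)(C)C[CH:6]=[CH:1]1.O=[C:7]=[O:9]`. As drawn, from left to right, this step is a retro-Diels-Alder loss of carbon dioxide from the bicyclic adduct of a 2-pyrone and an alkene.

What does the reactant hold? A six-membered carbon ring runs through C4, C1, C6, a methylene carbon, a quaternary carbon with two methyl groups, and C8. C4 and C1 are joined by a double bond. C4 bears the methyl ester group and C1 bears one hydrogen. C6 and C8 are the bridgeheads, and a two-atom bridge spans them: C7, a carbonyl carbon bound to C6, and O9, bound to both C7 and C8.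

What sits at the reacting atoms? C6 carries one hydrogen, and its carbon neighbours are C1, C7 and the methylene carbon. C8 carries one hydrogen, and its neighbours are C4, O9 and the quaternary carbon. C7 has three bonds to oxygen in all: two to its carbonyl oxygen and one to O9.

What becomes of the bridge? C6-C7 and C8-O9 break, and the bridge leaves as carbon dioxide, `O=[C:7]=[O:9]`. In that molecule O9-C7 rises to a double bond, and C7 bears its two oxygens and nothing else.

What is new in the ring? The product ring is the diene `COC(=O)[C:4]1=[CH:8]C(C)(C)C[CH:6]=[CH:1]1`. C6-C1 rises to a double bond, C4-C8 rises to a double bond, and C1-C4 drops to a single bond.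

Geometries from B3LYP-D3(BJ)/def2-SVP; on them electronic energies in the gas phase, barriers from the reactant at its lowest located minimum. Between M06-2X/def2-TZVP and ωB97M-V/def2-TZVP this step's barrier moves by -0.5 kcal/mol: from 39.6 kcal/mol to 39.1 kcal/mol. Of its class 244 steps are computed alike: for them that move has a median of -0.5 kcal/mol, and eight of ten lie between -0.7 kcal/mol and -0.2 kcal/mol: this step lies inside that span. For a next step computed alike expect the barrier at ωB97M-V/def2-TZVP within 0.3 kcal/mol of its barrier at M06-2X/def2-TZVP plus the class's median: of the steps counted, eight of ten or more bear that out. If nothing is added, this step's barrier at M06-2X/def2-TZVP is 0.5 kcal/mol off the one at ωB97M-V/def2-TZVP; the class's median added gives a sum of 39.1 kcal/mol, 0.0 kcal/mol away: within the allowance. The 244 steps counted include this step.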